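Look at the reactant `C=[C:9](O/[CH:5]=[CH:3]\[OH:2])[C:6](C)=O` and ask what sits around the reacting atoms. C9 is a vinylic carbon that carries a terminal methylene group, an ether oxygen and the acetyl carbon C6. The ether oxygen links C9 to C5, and C5 is doubly bonded to C3, which bears the hydroxyl group made of O2 and H2. So you have an enol at one end of the molecule and a methyl ketone at the other, with one oxygen bridge between them.

What has to happen to reach `C[CH:6]=O` and `C=[C:9]1O[CH:5]1[CH:3]=[O:2]`? The O2-H2 bond breaks and the C6-H2 bond forms, so the hydroxyl hydrogen ends up on the acetyl carbon. The C9-C6 bond breaks, which frees the acetyl unit as an aldehyde. The C9-C5 bond forms, and with the bridging oxygen that gives a three-membered ring. C3-O2 rises to a double bond and C5-C3 drops to a single bond. At the transition state the reacting atoms form a ring of six atoms.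

What would you expect from the drawing alone? The forecaster pictured a push from the enol end, in which C5 would reach for C9 while C9 would let go of C6. The forecaster reasoned that the products would be poorly stabilised, so it expected a high barrier and a transition state lying late. The forecaster thought the heavy atoms would move ahead of the hydrogen, with the C9-C6 cleavage expected before the O2-H2 cleavage. It reasoned that the hydrogen would hop only afterwards, so that the path would run in two stages through a single saddle point.

Now walk along the computed path with me. Two conventions before any number: energies are given in electronic energy at B3LYP-D3(BJ)/def2-SVP in the gas phase, unless something else is named, and a barrier is counted from the minimum at the reactant end of the path, and by bond order is meant the Wiberg bond order in the IAO basis.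

Where do the four bonds stand near the start of the stretch? Watch the two carbon-carbon contacts at C9 and the position of H2: at 26% of the stretch of the path in which the bonds change the electronic energy at B3LYP-D3(BJ)/def2-SVP in the gas phase is 58.5 kcal/mol above the minimum at the reactant end of the path, with C6-H2 at 2.00 Å (bond order 0.02), C9-C5 at 1.83 Å (0.26), O2-H2 at 0.97 Å (0.81), C9-C6 at 1.75 Å (0.78).

How high is the top? The calculation finds a barrier in electronic energy above the minimum at the reactant end of the path at B3LYP-D3(BJ)/def2-SVP in the gas phase that comes to 86.7 kcal/mol. Beside it stands a barrier in electronic energy above the minimum at the reactant end of the path at ωB97M-V/def2-TZVP//B3LYP-D3(BJ)/def2-SVP in the gas phase that comes to 93.2 kcal/mol. Against that height, the blind forecast of 49.0 kcal/mol for the barrier in electronic energy above the minimum at the reactant end of the path at B3LYP-D3(BJ)/def2-SVP in the gas phase was 37.7 kcal/mol too low.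

And where on the path does the top sit? In the calculation, the transition state comes at 60% of the stretch of the path in which the bonds change. The blind forecast that the transition state would be late does not hold: judged by how far the bond changes have come, the transition state is central.

Next, look beyond the saddle point and ask which atom now owns H2 and what is left between C9 and C6: at 76% of the stretch of the path in which the bonds change the electronic energy at B3LYP-D3(BJ)/def2-SVP in the gas phase is 71.7 kcal/mol above the minimum at the reactant end of the path, with C6-H2 at 1.12 Å (bond order 0.74), C9-C5 at 1.53 Å (0.88), O2-H2 at 1.54 Å (0.12), C9-C6 at 2.11 Å (0.18).

Do the bonds change in a sequence? For the ring closure and the arrival of the hydrogen the answer is clear: along the path C9-C5 changes before C6-H2. The same goes for the hydroxyl bond, where along the path O2-H2 lags behind C9-C5. Turning to the cleavage of the acetyl unit set against the hydroxyl bond: the blind forecast that C9-C6 would change before O2-H2 along the path stays open: the calculation does not settle it. As to the overall shape of the path, the forecast that the path would run in two stages does not hold: the path runs in one stage.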